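I start with the drawing: `c1ccc([C:4]#[N+:2][S-:5])cc1.C[C:6]#[C:9]CO>>C[c:6]1[s:5][n:2][c:4](-c2ccccc2)[c:9]1CO`. On the left, C4 carries a phenyl ring and is joined to N2, and N2 is joined to S5. N2 bears the formal plus charge and S5 the formal minus charge. The partner is an alkyne. C6 carries a methyl group and C9 carries a hydroxymethyl group. On the right stands a five-membered ring of S5, N2, C4, C9 and C6. The phenyl ring stays on C4, the methyl group on C6 and the hydroxymethyl group on C9. I need two new bonds, C4-C9 and S5-C6.

The step drawn here, read from left to right, is a 1,3-dipolar cycloaddition of a nitrile sulfide to an alkyne.

Now the structures behind the energies. The saddle point and the minima on both sides were optimised at B3LYP-D3(BJ)/def2-SVP. Every other level is a single point on those geometries. How high is the barrier? How far does that number differ from level to level? I fix my reference before any energy appears.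

Unless something else is named, barriers are counted from the separated molecules and given in electronic energy, in the gas phase, at B3LYP-D3(BJ)/def2-SVP.

I take the shifts one level at a time. I begin with the level that swaps the basis set. From B3LYP-D3(BJ)/def2-SVP to B3LYP-D3(BJ)/6-31G(d)//B3LYP-D3(BJ)/def2-SVP the barrier, counted from the separated molecules, moves by 0.1 kcal/mol: the two values count as about the same; both barriers are in electronic energy in the gas phase. Now the level that has another functional as well. From B3LYP-D3(BJ)/def2-SVP to M06-2X/6-311+G(d,p)//B3LYP-D3(BJ)/def2-SVP the barrier, counted from the separated molecules, rises by 4.6 kcal/mol; both barriers are in electronic energy in the gas phase.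

With the shifts written down, I turn to the barriers themselves. I start at the geometry's own level and keep the same order. The step has a barrier of 9.0 kcal/mol at B3LYP-D3(BJ)/def2-SVP in the gas phase, in electronic energy, above the separated molecules. Next I write down a barrier of 8.9 kcal/mol at B3LYP-D3(BJ)/6-31G(d)//B3LYP-D3(BJ)/def2-SVP in the gas phase, in electronic energy, above the separated molecules. The remaining level brings a barrier of 13.6 kcal/mol at M06-2X/6-311+G(d,p)//B3LYP-D3(BJ)/def2-SVP in the gas phase, in electronic energy, above the separated molecules.

Now the other end of the path. What energy separates the ring product from the two starting molecules? The calculation has a -78.5 kcal/mol reaction energy at B3LYP-D3(BJ)/def2-SVP in the gas phase, in electronic energy, between the separate, relaxed molecules of the two sides. Beside it I place a -78.5 kcal/mol reaction energy at B3LYP-D3(BJ)/6-31G(d)//B3LYP-D3(BJ)/def2-SVP in the gas phase, in electronic energy, between the separate, relaxed molecules of the two sides. I close with a -76.8 kcal/mol reaction energy at M06-2X/6-311+G(d,p)//B3LYP-D3(BJ)/def2-SVP in the gas phase, in electronic energy, between the separate, relaxed molecules of the two sides.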